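`C[Si](C)(C)[N:1]=[N+:5]=[N-:4].FC(F)(F)C[C:7]#[CH:9]`

What happens to this cycloaddition when the group on N1 is cyanomethyl and not trimethylsilyl?

Let us begin with what is drawn: `C[Si](C)(C)[N:1]=[N+:5]=[N-:4].FC(F)(F)C[C:7]#[CH:9]>>C[Si](C)(C)[n:1]1[n:5][n:4][c:7](CC(F)(F)F)[cH:9]1`. The trimethylsilyl group sits on N1 through its silicon atom, and N1 is an atom that gains a bond. In the other member the azide is `N#CC[N:1]=[N+:5]=[N-:4]`, where a methylene carbon stands on N1 and carries the cyano group. The alkyne `[CH:9]#[C:7]CC(F)(F)F` is the same in both members. C7 bears a methylene with the trifluoromethyl group on it, and C9 bears a hydrogen. Two bonds form, N1-C9 and N4-C7, and the changed group sits at one end of the azide.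

Now think about what one would expect from these structures. The forecaster reasoned that the cyano group would pull density out of the azide and lower both its frontier orbitals. That, it thought, should strengthen the interaction that builds N1-C9, but this is probably mistaken, since N1 is the azide's nucleophilic end and would become a poorer donor. The silyl group was thought to donate into N1 through its long, polarized bond. The forecaster mistakenly thought that negative character developing on N1 would sit uncomfortably next to electropositive silicon, which in fact stabilizes an adjacent negative charge. It reasoned too that a wide angle at N1 would have to bend toward the ring, at a cost in distortion. The forecaster concluded that the cyanomethyl azide would have the lower barrier, and it judged how wide the gap would be.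

The level is ωB97M-V/def2-TZVP//B3LYP-D3(BJ)/def2-SVP in the gas phase, the energies are given in electronic energy and a barrier is counted from the separated molecules, unless something else is named. The blind forecast that the cyanomethyl member would have the lower barrier holds: the barrier in electronic energy above the separated molecules at ωB97M-V/def2-TZVP//B3LYP-D3(BJ)/def2-SVP in the gas phase for the trimethylsilyl member, 20.5 kcal/mol, is higher than that for the cyanomethyl member, 18.4 kcal/mol. As to the size of the gap, the blind forecast of 1.5 kcal/mol for the gap by which the cyanomethyl member would lie below the other, both barriers taken in electronic energy above the separated molecules at ωB97M-V/def2-TZVP//B3LYP-D3(BJ)/def2-SVP in the gas phase, came out 0.6 kcal/mol too small, which counts as a hit. Across the pair, the barrier in electronic energy above the separated molecules at ωB97M-V/def2-TZVP//B3LYP-D3(BJ)/def2-SVP in the gas phase of the trimethylsilyl member lies 2.1 kcal/mol above that of the cyanomethyl member.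

Next we turn to the two saddle points. Bond orders are Wiberg bond orders in the IAO basis and charges are IAO charges, at B3LYP-D3(BJ)/def2-SVP. The transition state is early in both members. Take the two forming bonds in each member: N1-C9 and N4-C7 are about equally far along at the transition state of the trimethylsilyl member, and N1-C9 and N4-C7 are about equally far along at the transition state of the cyanomethyl member.

The changed group stands on N1. The next question is what charge that atom carries. The charge on N1 at the transition state of the trimethylsilyl member, -0.43 e, is more negative than that at the transition state of the cyanomethyl member, -0.21 e. The two members are about the same in the mean share of their change in bond order that the two forming bonds have made, the charge on C9, the charge on C7 and the synchronicity, all at the transition state. For the products, the reaction energy in electronic energy between the separate, relaxed molecules of the two sides at ωB97M-V/def2-TZVP//B3LYP-D3(BJ)/def2-SVP in the gas phase for the cyanomethyl member, -75.4 kcal/mol, is lower than that for the trimethylsilyl member, -69.9 kcal/mol. For a second view of the barriers, the barrier in electronic energy above the separated molecules at B3LYP-D3(BJ)/def2-SVP in the gas phase for the trimethylsilyl member, 15.3 kcal/mol, is higher than that for the cyanomethyl member, 12.8 kcal/mol.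

That leaves N4, the terminal nitrogen at the other end of the azide. The charge on N4 at the transition state of the cyanomethyl member, -0.14 e, is more positive than that at the transition state of the trimethylsilyl member, -0.20 e.

Does the charge on N4 at the transition state go along with the barrier in this pair?

In this pair the lower barrier in electronic energy above the separated molecules at ωB97M-V/def2-TZVP//B3LYP-D3(BJ)/def2-SVP in the gas phase goes with the less negative charge on N4 at the transition state.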